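Here is the step on the board today: `CCC/[C:1](C)=[S+:6]/[O-:4].c1coc([C:5]#[CH:7])c1>>CCC[C@@:1]1(C)[S:6][O:4][CH:7]=[C:5]1c1ccco1`. Two new bonds have to be made, C1-C5 and O4-C7. What has to give way? No bond breaks outright in the drawing. C1-S6 drops to a single bond, and the triple bond C5-C7 becomes a double bond. Now read the partners. C1 carries a methyl and a propyl group and is bonded to S6, which holds O4. In the alkyne, C5 carries the furan ring and C7 is the terminal carbon. So in `CCC[C@@:1]1(C)[S:6][O:4][CH:7]=[C:5]1c1ccco1` you find C1, S6, O4, C7 and C5 joined in a ring of five atoms.

As drawn, from left to right, this step is a 1,3-dipolar cycloaddition of a sulfine (a thiocarbonyl oxide) to an alkyne.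

At the saddle point the reacting atoms form a ring of five atoms. That saddle point and the minima on both sides were optimised at B3LYP-D3(BJ)/def2-SVP, and every other level is a single point on those geometries. So what should you ask? How high is the barrier at each level, and how far does the number differ from one level to the next?

What follows is electronic energy at B3LYP-D3(BJ)/def2-SVP in the gas phase wherever nothing else is named, with each barrier counted from the separated molecules. For the optimised saddle point, the calculation finds a barrier in electronic energy above the separated molecules at B3LYP-D3(BJ)/def2-SVP in the gas phase that comes to 12.9 kcal/mol. Change the basis set alone, and you have a barrier in electronic energy above the separated molecules at B3LYP-D3(BJ)/def2-TZVP//B3LYP-D3(BJ)/def2-SVP in the gas phase that comes to 22.1 kcal/mol. Return to the original basis set with another method, and you meet a barrier in electronic energy above the separated molecules at PBE0-D3(BJ)/def2-SVP//B3LYP-D3(BJ)/def2-SVP in the gas phase that comes to 12.4 kcal/mol. Change both method and basis set, and you arrive at a barrier in electronic energy above the separated molecules at M06-2X/6-31G(d)//B3LYP-D3(BJ)/def2-SVP in the gas phase that comes to 15.6 kcal/mol.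

Now look at the two ends of the step. What separates the reactants from the product? You start from a reaction energy in electronic energy between the separate, relaxed molecules of the two sides at B3LYP-D3(BJ)/def2-SVP in the gas phase that comes to -61.1 kcal/mol. The change of basis set brings a reaction energy in electronic energy between the separate, relaxed molecules of the two sides at B3LYP-D3(BJ)/def2-TZVP//B3LYP-D3(BJ)/def2-SVP in the gas phase that comes to -42.3 kcal/mol. The change of method brings a reaction energy in electronic energy between the separate, relaxed molecules of the two sides at PBE0-D3(BJ)/def2-SVP//B3LYP-D3(BJ)/def2-SVP in the gas phase that comes to -68.2 kcal/mol. Changing both brings a reaction energy in electronic energy between the separate, relaxed molecules of the two sides at M06-2X/6-31G(d)//B3LYP-D3(BJ)/def2-SVP in the gas phase that comes to -65.2 kcal/mol.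

Back to the barrier: how large is each shift? Going from B3LYP-D3(BJ)/def2-SVP to B3LYP-D3(BJ)/def2-TZVP//B3LYP-D3(BJ)/def2-SVP, in electronic energy in the gas phase, raises the barrier, counted from the separated molecules, by 9.3 kcal/mol. Next, going from B3LYP-D3(BJ)/def2-SVP to PBE0-D3(BJ)/def2-SVP//B3LYP-D3(BJ)/def2-SVP, in electronic energy in the gas phase, moves the barrier, counted from the separated molecules, by 0.5 kcal/mol, which counts as about the same. Finally, going from B3LYP-D3(BJ)/def2-SVP to M06-2X/6-31G(d)//B3LYP-D3(BJ)/def2-SVP, in electronic energy in the gas phase, raises the barrier, counted from the separated molecules, by 2.8 kcal/mol.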